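In `C[N+:4](=[CH2:3])[N-:7]C(=O)C(F)(F)F` a methylene end, C3, is double-bonded to N4, which carries a methyl group and the formal positive charge. N4 is joined to N7, which carries the formal negative charge and a trifluoroacetyl group. In `Br[C:6]#[CH:2]` a bromine atom sits on the alkyne carbon C6, and the other alkyne carbon, C2, bears one hydrogen. The reaction as drawn is `C[N+:4](=[CH2:3])[N-:7]C(=O)C(F)(F)F.Br[C:6]#[CH:2]>>C[N:4]1[CH2:3][C:6](Br)=[CH:2][N:7]1C(=O)C(F)(F)F`. As drawn, from left to right, this step is a 1,3-dipolar cycloaddition of an azomethine imine to an alkyne. Two bonds form: C3-C6 joins the methylene end to the bromine-bearing carbon, and N7-C2 joins the formally negative nitrogen to the hydrogen-bearing carbon. C3-N4 drops to a single bond, and C6-C2, a triple bond in the alkyne, is a double bond in the product. The product `C[N:4]1[CH2:3][C:6](Br)=[CH:2][N:7]1C(=O)C(F)(F)F` holds a new five-membered ring of N4, C3, C6, C2 and N7. N4 and N7 are neutral in this ring, C6 carries the bromine, and C2 the hydrogen. Gas phase, electronic energies, barriers from the separated molecules; the geometries come from B3LYP-D3(BJ)/def2-SVP. At M06-2X/def2-TZVP this step's barrier is 13.5 kcal/mol, at ωB97M-V/def2-TZVP 12.4 kcal/mol: a move by -1.1 kcal/mol. For that change the class's median is -0.8 kcal/mol over 54 steps computed alike; eight of ten lie between -1.3 kcal/mol and -0.4 kcal/mol; this step lies inside that span. Take the barrier at M06-2X/def2-TZVP of a next step computed alike and add the median of its class; the barrier at ωB97M-V/def2-TZVP should lie within 0.5 kcal/mol of that: eight of ten or more of the counted steps lay inside. This step's own two misses: 1.1 kcal/mol with nothing added, 0.3 kcal/mol with the median added (12.7 kcal/mol against 12.4 kcal/mol); the second is within the allowance. The 54 steps counted include this step.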